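Looking at `C/[N+:6]([CH2-:8])=[CH:2]/[C:4](C)=O.COC[CH:9]=[CH2:3]>>COC[C@@H:9]1[C@H:2]([C:4](C)=O)[N:6](C)[CH2:8][CH2:3]1`, the forecaster reasoned that the acetyl group on C2 would pull electron density from that end and leave the bare methylene C8 as the more nucleophilic one. As drawn, from left to right, this step is a 1,3-dipolar cycloaddition of an azomethine ylide to an alkene. Partner A is `[CH2-:8]/[N+:6](C)=[CH:2]\[C:4](C)=O`, which bears C2, C4, N6 and C8, and partner B is `[CH2:3]=[CH:9]COC`, which bears C3 and C9. In partner A, N6 stands between C2, which carries the acetyl group, and the methylene C8. In partner B, C3 is the terminal carbon and C9 carries the methoxymethyl group. Two bonds must form, C2-C9 and C8-C3.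

The forecaster expected C8 to reach for the terminal carbon C3 and to have the shorter contact at the saddle point. The forecaster reasoned that C2-C9 should be considerably longer, since it would join two substituted carbons and the electron-poorer end of the dipole. The forecaster judged the dipole to be high in energy and very reactive. It reasoned that the strongly exothermic ring closure should put the transition state early on the path. The forecaster assumed that the alkene would offer no low-lying acceptor orbital, so the barrier should not be negligible.

Each of these claims needs a number. Is the path one event at all? The path has a single stage. It runs through an exo transition state, with the acetyl carbonyl group s-cis to the C2-N6 bond.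

The first thing to pin down is the geometry of that saddle point. The optimised structure has a C8-C3 distance of 2.16 Å at the transition state. The forecast of 2.20 Å for C8-C3 proved 0.04 Å too long, which counts as a hit. On the substituted side, the contact comes in at a C2-C9 distance of 2.66 Å. The forecast of 2.45 Å for C2-C9 proved 0.21 Å too short. How far do these atoms still have to travel? The finished ring has a C8-C3 distance of 1.55 Å at the product end of the path and a C2-C9 distance of 1.56 Å.

Distances alone leave open how much bonding exists at the saddle point, and that question needs bond orders; here charges are IAO charges and bond orders are Wiberg bond orders in the IAO basis, at B3LYP-D3(BJ)/def2-SVP. The new contacts carry a C8-C3 bond order of 0.39 at the transition state and a C2-C9 bond order of 0.22. The bonds next to them have something to say as well, and the calculation assigns a C9-C3 bond order of 1.58, a C2-C4 bond order of 1.19 and a C8-N6 bond order of 1.33. What share of the journey do those new contacts represent? C8-C3 has made 39% of its change in bond order, while C2-C9 has made 23% of its change in bond order. The two forming bonds have made 31% of their change in bond order on average, which goes with a synchronicity of 0.73 at the transition state. The blind forecast that the transition state would be early holds: the transition state is early.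

Which pair of frontier orbitals lies closer in energy? The gap from the HOMO of partner B to the LUMO of partner A at B3LYP-D3(BJ)/def2-SVP, 5.7 eV, is larger than the gap from the HOMO of partner A to the LUMO of partner B at B3LYP-D3(BJ)/def2-SVP, 5.3 eV. Does charge actually pass between the molecules at the saddle point? Partner A has given up 0.05 e of charge at the transition state, and partner B has taken up 0.05 e of charge at the transition state.

That leaves the energies, and a sceptic wants the convention named before any of them: the level is ωB97M-V/def2-TZVP//B3LYP-D3(BJ)/def2-SVP in the gas phase, the energies are given in electronic energy and a barrier is counted from the separated molecules, unless something else is named. What does it cost to bend each molecule into the shape it has at the saddle point? The electronic distortion energy of partner B at B3LYP-D3(BJ)/def2-SVP in the gas phase, 7.9 kcal/mol, is smaller than that of partner A, 10.4 kcal/mol. Set against that cost stands an electronic interaction energy of -20.4 kcal/mol between the two distorted partners at the transition state at B3LYP-D3(BJ)/def2-SVP in the gas phase. For the step as a whole, the calculation arrives at a -57.7 kcal/mol reaction energy between the separate, relaxed molecules of the two sides, in electronic energy at ωB97M-V/def2-TZVP//B3LYP-D3(BJ)/def2-SVP in the gas phase. How high, then, is the saddle point itself? The computed path has a barrier of 3.3 kcal/mol above the separated molecules, in electronic energy at ωB97M-V/def2-TZVP//B3LYP-D3(BJ)/def2-SVP in the gas phase. The blind forecast of 13.0 kcal/mol for the barrier in electronic energy above the separated molecules at ωB97M-V/def2-TZVP//B3LYP-D3(BJ)/def2-SVP in the gas phase proved 9.7 kcal/mol too high.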